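Look with me at the groups on the reacting atoms as they are drawn in this step: `F[C:3](F)(F)[S@+:5]([CH2-:8])[CH2:2][CH3:7]>>F[C:3](F)(F)[S:5][CH3:8].[CH2:2]=[CH2:7]`. The step drawn here, read from left to right, is an alpha',beta elimination of a free sulfonium ylide over five centres, the ylide carbon taking the beta hydrogen, giving an alkene and a sulfide. What do you have on the left? One molecule, `[CH2-:8][S@+:5]([CH2:2][CH3:7])[C:3](F)(F)F`, with sulfur S5 at its centre. S5 carries a formal positive charge and is drawn as a stereocentre, and C8, a methylene carbon bonded to it, carries the formal negative charge. The trifluoromethyl group, with C3 as its carbon, also sits on S5. The third group on sulfur is an ethyl group: C2 is its methylene carbon, and C7 is its methyl end, which bears H7. And on the right? Two molecules: the sulfide `[CH3:8][S:5][C:3](F)(F)F` and ethene, `[CH2:2]=[CH2:7]`. Which bonds are new, and which are gone? You find one new bond: H7-C8 forms, and C8 is a methyl carbon in the sulfide. Two bonds are lost: H7-C7 breaks and C2-S5 breaks. The formal charges at S5 and C8 are gone on the product side. C2 and C7 make up ethene, and C7-C2 rises to a double bond. For both reaction energies the reactant side's energy is taken off the product side's: a difference between the separate, relaxed molecules of the two sides; the level is B3LYP-D3(BJ)/def2-SVP in the gas phase, for geometries and harmonic frequencies too; throughout this class one molecule becomes two; each species counts as an ideal gas at 1 atm, 298.15 K. This step's reaction energy: -29.5 kcal/mol in electronic energy, -41.9 kcal/mol in free energy; the correction is -12.4 kcal/mol. -11.0 kcal/mol is the entropy term by itself: splitting one molecule into two trades vibration for translation and rotation; zero-point energy and thermal enthalpy make up the other -1.4 kcal/mol of the correction. For the 8,144 computed steps of whatever class in which one molecule becomes two, the largest with 24 non-hydrogen atoms, -15.1 kcal/mol is the median correction, and from -17.1 kcal/mol to -13.3 kcal/mol lie four in five; without a class to go by, the estimate is the electronic reaction energy less 15.1 kcal/mol, give or take 2.0 kcal/mol. That margin comes from the steps counted, most of which lose a small molecule, and does not hold for every class: many steps that split a molecule take off about 18 kcal/mol. Among 50 counted steps of this class the median correction is -12.9 kcal/mol; -13.6 kcal/mol to -11.8 kcal/mol holds four in five; this step lies inside that range. With the class known, take 12.9 kcal/mol off a further step's electronic reaction energy to get the one in free energy, with a margin of 1.1 kcal/mol, that range's farthest reach from its median; a margin here is on the correction alone, not on the reaction energy's own accuracy. For this step the coarser estimate is -44.6 kcal/mol, the computed value -41.9 kcal/mol: 2.7 kcal/mol away, outside the coarser rule's margin of 2.0 kcal/mol. With the class known, -29.5 kcal/mol less 12.9 kcal/mol comes to -42.4 kcal/mol, which leaves 0.5 kcal/mol to the computed -41.9 kcal/mol, inside the class's margin of 1.1 kcal/mol; here the class's rule comes nearer.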